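Note to self, from the drawing `N#CC[CH2:3][CH2:9][O:5][CH:4]=[O:7]>>N#CC[CH:3]=[CH2:9].[O:5]=[CH:4][OH:7]`: C9 carries the ester oxygen O5, and its neighbour C3 carries H3 and a methylene that bears the cyano group. The step drawn here, read from left to right, is an ester pyrolysis (syn elimination of an acid from a carboxylic or carbonic ester). The left side is one molecule, the formate ester `N#CC[CH2:3][CH2:9][O:5][CH:4]=[O:7]`. The right side is two molecules: the terminal alkene `[CH2:9]=[CH:3]CC#N`, with its cyano group, and formic acid `[O:5]=[CH:4][OH:7]`. Gone on the product side are C9-O5 and H3-C3; the new bond is H3-O7. C3-C9 rises to a double bond. O5-C4 rises to a double bond, making O5 the carbonyl oxygen of the acid. C4-O7 drops to a single bond, making O7 its hydroxyl oxygen. C4 carries one hydrogen on both sides. At the transition state, H3, C3, C9, O5, C4 and O7 form a ring of six atoms. All energies are electronic energies in the gas phase; reaction energies are differences between the separate, relaxed molecules of the two sides; only the level of the energy changes: the geometries are those of B3LYP-D3(BJ)/def2-SVP. From B3LYP/def2-SVP to B3LYP-D3(BJ)/def2-SVP this step's reaction energy goes from 17.8 kcal/mol to 21.4 kcal/mol: the reaction energy shifts by +3.6 kcal/mol. Over 220 counted steps of this class, the median shift is +4.8 kcal/mol, with eight of ten between +3.9 kcal/mol and +6.5 kcal/mol; among those counted, this step lies under that span. For a further step in this class, the reaction energy at B3LYP-D3(BJ)/def2-SVP is estimated as the one at B3LYP/def2-SVP plus 4.8 kcal/mol, usually to within 1.7 kcal/mol, that span's farthest reach from its median; the margin tells how well the one level can stand in for the other in this class, not how accurate either is. Worked on this step, 17.8 kcal/mol plus 4.8 kcal/mol makes 22.6 kcal/mol, where B3LYP-D3(BJ)/def2-SVP gives 21.4 kcal/mol; 1.2 kcal/mol apart, inside the margin; a step beyond the span's end nearer the median can still lie inside the margin, which is the span's longer side.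

How often such an estimate holds was counted on some computed cases of the class; for further cases it may hold less often.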